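Two bonds have to break in `c1cncc([C:3]2=[CH:7][CH2:5][N:4]=[N:1][CH2:8]2)c1>>c1cncc([C:3]([CH:7]=[CH2:5])=[CH2:8])c1.[N:1]#[N:4]`: C8-N1 and C5-N4. As drawn, from left to right, this step is a retro-Diels-Alder loss of dinitrogen from a 3,6-dihydropyridazine to a diene. The reactant is a six-membered ring of four carbons and two nitrogens, and reading round it gives C3, C7, C5, N4, N1, C8 and back to C3. Inside the ring, C3 and C7 share a carbon-carbon double bond, and N4 and N1 share a nitrogen-nitrogen double bond. The two ring positions between these double bonds are methylene groups: C5 links C7 to N4, and C8 links C3 to N1. Each of the two bonds that break joins one of these methylene carbons to a ring nitrogen. C3 carries no hydrogen and bears the one substituent of the ring, a pyridine ring attached through a carbon that has one ring carbon between it and the pyridine nitrogen. C7 carries one hydrogen, and N1 and N4 carry nothing beyond their ring bonds. The atoms of the pyridine ring carry no labels, and none of its bonds stands among those that change. No new single bond has to be made between atoms that are unbonded in the ring. What has to be made is bond order along existing connections: C8-C3 rises to a double bond, C7-C5 rises to a double bond, and N4-N1 rises to the triple bond of dinitrogen, while C3-C7 drops to a single bond. The ring is gone in the product, an open-chain diene with methylene ends at C5 and C8 and the pyridine ring on C3, and the two nitrogens leave as dinitrogen. Both barriers are electronic energies in the gas phase, counted from the reactant at its lowest located minimum, on geometries from B3LYP-D3(BJ)/def2-SVP. 10.0 kcal/mol at B3LYP-D3(BJ)/def2-SVP, 12.9 kcal/mol at ωB97M-V/def2-TZVP: this step's barrier moves by +2.9 kcal/mol between the two. Eight of ten of the 326 steps of its class computed alike show a move between +2.5 kcal/mol and +4.4 kcal/mol, with a median of +3.3 kcal/mol: this step lies inside that span. In eight of ten or more of these steps the class's median, added to the barrier at B3LYP-D3(BJ)/def2-SVP, gave the barrier at ωB97M-V/def2-TZVP to within 1.1 kcal/mol: on a next step of the class computed alike allow for that much. On this step itself 10.0 kcal/mol with the median added gives 13.3 kcal/mol, 0.4 kcal/mol from the 12.9 kcal/mol at ωB97M-V/def2-TZVP: within that allowance.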